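Two bonds have to break in `O=[c:9]1[o:6][c:3](-c2ccc(-c3ccncc3)cc2)[n:1][s:2]1>>O=[C:9]=[O:6].c1cc(-c2ccc([C:3]#[N+:1][S-:2])cc2)ccn1`: C3-O6 and S2-C9. The step drawn here, read from left to right, is a loss of carbon dioxide from a 1,3,4-oxathiazol-2-one to a nitrile sulfide. No bond forms between atoms that stand apart in the reactant, and the new bonding on the product side lies in bonds that are already there. The left side is one molecule, built on a five-membered ring of one sulfur, one nitrogen, one oxygen and two carbons. In that ring S2 is bonded to N1 and C9, C9 to O6, O6 to C3, and C3 to N1. C9 also carries a carbonyl oxygen outside the ring, which has no label. C3 carries a benzene ring, and at the para position of that benzene ring stands a pyridine ring, joined through the carbon para to its nitrogen. The right side holds two molecules. The first is carbon dioxide, with C9 at its centre, double-bonded to O6 and to the carbonyl oxygen. C9-O6, a single bond in the ring, rises to a double bond. The second molecule is the nitrile sulfide, an open chain of S2, N1 and C3 on the benzene ring that bears the pyridine ring. C3-N1, drawn double in the ring, is drawn triple in this chain. N1 has a formal positive charge. S2 is the end of the chain, with a formal negative charge and N1 as its one bonded neighbour. By reaction energy is meant the difference between the separate, relaxed molecules of the two sides; only the level of the energy changes: the geometries are those of B3LYP-D3(BJ)/def2-SVP; all energies are electronic energies in the gas phase. The reaction energy of this step is 9.7 kcal/mol at B3LYP/def2-SVP, 14.6 kcal/mol at B3LYP-D3(BJ)/def2-SVP; that is a shift of +4.9 kcal/mol. Among the 261 steps counted for this class, the shift has a median of +4.8 kcal/mol, eight of ten from +4.5 kcal/mol to +5.3 kcal/mol; among those counted, this step lies inside that span. With a further step of this class in hand, add 4.8 kcal/mol to its reaction energy at B3LYP/def2-SVP to estimate the one at B3LYP-D3(BJ)/def2-SVP, with a margin of 0.5 kcal/mol, that span's farthest reach from its median; the margin tells how well the one level can stand in for the other in this class, not how accurate either is. Applied to this step, the rule turns 9.7 kcal/mol into 14.5 kcal/mol (plus 4.8 kcal/mol), where B3LYP-D3(BJ)/def2-SVP gives 14.6 kcal/mol, a gap of 0.1 kcal/mol, inside the margin.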